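How far along its path does the saddle point of the step `c1cc(C2CCCC2)c[c:4]([N+:1]#[C-:5])c1>>c1cc(C2CCCC2)c[c:4]([C:5]#[N:1])c1` lie, and where does this step stand among the steps of its class? C4-C5 has to form and C4-N1 has to break. As drawn, from left to right, this step is a rearrangement of an isocyanide to a nitrile.

The reactant `[C-:5]#[N+:1][c:4]1cccc(C2CCCC2)c1` is a benzene ring with two groups on it: the isocyanide group at C4 and a cyclopentyl group. In this molecule C4 is bonded to N1, N1 carries a formal positive charge, and the terminal atom C5 carries a formal negative charge. C5 is bonded to N1 alone. The product `[N:1]#[C:5][c:4]1cccc(C2CCCC2)c1` is a benzene ring with the same cyclopentyl group and a nitrile group at C4. Here C4 is bonded to C5, C5 stands between C4 and N1, and N1 is the terminal atom. Both atoms are formally neutral in the product.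

Reactant and product are isomers: each holds the same atoms, and the two differ in which end of the two-atom unit is attached to the ring. N1 and C5 are joined by a triple bond on both sides of the arrow.

What does the step bear at the reacting atoms? C4 is a ring carbon. Its two ring neighbours each carry a hydrogen atom, so neither position beside C4 has a substituent. The cyclopentyl group stands meta to C4: one ring carbon, with its hydrogen, lies between C4 and the carbon that bears the cyclopentyl group. That group is a saturated ring of five carbon atoms, attached through one of them. N1 and C5 bear nothing beyond each other and C4. The benzene ring keeps its six carbon atoms and its four hydrogen atoms on both sides of the arrow, and the cyclopentyl group stands unchanged in the same place.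

C4 is thus the atom that exchanges a partner: C4-N1 breaks and C4-C5 forms in the same step. The question is now how far these two bonds have come at the saddle point.

A bond's progress is the share made of its change in Wiberg bond order from end to end of the path; the energies, electronic, in the gas phase, at B3LYP-D3(BJ)/def2-SVP, count from the minimum at the reactant end of the path. This step's barrier is 42.1 kcal/mol and its reaction energy -19.2 kcal/mol. At the saddle point C4-C5 measures 1.64 Å (bond order 0.69) and C4-N1 measures 1.79 Å (bond order 0.44). On the mean the two forming and breaking bonds have come 61% of their way at the saddle point; the 195 steps of its class computed alike show a median of 61%, eight of ten between 53% and 62%: this step lies at that median. Its class beside two others computed alike, in the order of their median reaction energies; each gives that median and the median of how far the bonds have come at the saddle points: 196 steps of the kind a retro-Diels-Alder loss of dinitrogen from the bicyclic adduct of an azine and an alkene: -35.2 kcal/mol, 39%; this step's own class, 195 steps: -19.3 kcal/mol, 61%; 333 steps of the kind a cheletropic loss of carbon monoxide from a cyclic ketone to a diene: +28.4 kcal/mol, 58%. A next step of this step's class has 8 points to allow for around the class's median: eight of ten or more of its steps keep within that.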